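Reading the groups on and next to the reacting atoms straight off the drawing: `C/[CH:2]=[C:9](\N)[NH:6][CH:8](O)[CH3:5]>>C[CH:2](/[C:9](N)=[NH+:6]\[CH-:8]O)[CH3:5]`. In this step a carbon-carbon bond forms, a carbon-carbon bond breaks, a carbon-nitrogen single bond becomes a double bond and a carbon-carbon double bond becomes a single bond; the steps of its class, steps that start from one molecule, taken from a public data set and computed anew, all share this pattern of bonds between the same elements. The sorting looks at the changing bonds and at which of them share an atom, at nothing beyond in the molecule; the members hold up to 9 non-hydrogen atoms. The reactant is one neutral open-chain molecule of eight non-hydrogen atoms, with no ring. C2 carries one hydrogen and a methyl group and has its double bond to C9. C9 carries an amino group and is also bonded to N6, which holds one hydrogen. N6 connects on to C8, and C8 carries one hydrogen, a hydroxyl group and the methyl carbon C5. That gives C8 four different substituents, drawn with no configuration stated. Reading reactant against product: C8-C5 breaks and C5-C2 forms in the same step, so the methyl carbon C5 is bonded to C8 on the left of the arrow and to C2 on the right. C9-C2 drops to a single bond. New in the product: C2 holds two methyl groups and one hydrogen, an isopropyl group on C9. N6 is drawn with a formal plus charge and a double bond to C9. C8 is drawn with a formal minus charge; its carbon substituent is gone, and it bears N6, the hydroxyl group and one hydrogen. The two formal charges sit on bonded atoms, and the product carries no net charge. In this class one molecule passes through the saddle point; level, geometries and harmonic frequencies: B3LYP-D3(BJ)/def2-SVP; an ideal gas, 298.15 K, 1 atm; barriers count from the minimum at the reactant end of the path. The Gibbs free energy of activation is the electronic barrier plus the changes in zero-point energy and thermal enthalpy, plus the entropy term, which is minus the temperature times the change in entropy. In electronic energy the barrier is 78.4 kcal/mol, in free energy 75.6 kcal/mol: this step's correction comes to -2.8 kcal/mol. 36 of this class's steps give a median correction of -2.3 kcal/mol; their middle four fifths span -3.8 kcal/mol to -0.8 kcal/mol; the step told here lies inside that range. A margin of 1.5 kcal/mol around the electronic barrier less 2.3 kcal/mol took in at least four in five of these steps: keep it for a further step. Tried on this step: 78.4 kcal/mol with 2.3 kcal/mol taken off comes to 76.1 kcal/mol; the calculation gives 75.6 kcal/mol: 0.5 kcal/mol off, inside the margin.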